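`O[C:5](O)=[O:9].C[C:8](C)=[CH2:3]`

Which bonds have to be made and broken among C3, C5, C8 and O9 in `O[C:5](O)=[O:9].C[C:8](C)=[CH2:3]>>C[C:8]1(C)[O:9][C:5](O)(O)[CH2:3]1`? A class here gathers steps in which the same bonds change; in this step a carbon-carbon bond forms, a carbon-oxygen bond forms, a carbon-carbon double bond becomes a single bond and a carbon-oxygen double bond becomes a single bond; its fellow members are steps that start from two molecules, from a public data set, recomputed here. For the class it counts which bonds change and which of them share an atom, nothing else in the molecules; no member has more than 10 non-hydrogen atoms. Start with the two molecules. On one side you have carbonic acid, where C5 holds two hydroxyl groups and a double bond to O9. On the other side you have isobutene, where C8 carries two methyl groups and a double bond to C3, a methylene end with two hydrogens. What has to happen between them? C3-C5 forms, joining that methylene end to the carbon of the acid. C8-O9 forms, joining the carbon with the two methyl groups to the oxygen of the acid's double bond. C8-C3 drops to a single bond, and C5-O9 drops to a single bond. Where do you find the reacting atoms at the saddle point? There they form a ring of four atoms. And what do you draw as the product? You draw a four-membered ring with O9 as its one oxygen. C5 now bears two hydroxyl groups, O9 and C3, while C8 bears two methyl groups, O9 and C3. The geometries come from B3LYP-D3(BJ)/def2-SVP; the barriers, electronic energies in the gas phase, count from the separated molecules. From B3LYP/def2-SVP to B3LYP-D3(BJ)/def2-SVP this step's barrier goes from 58.3 kcal/mol to 52.6 kcal/mol: by -5.7 kcal/mol. The 193 steps of its class computed alike show -5.7 kcal/mol in the median for that change, eight of ten between -7.1 kcal/mol and -4.8 kcal/mol: this step lies inside that span. With the median of the class added, the barrier at B3LYP/def2-SVP met the one at B3LYP-D3(BJ)/def2-SVP within 1.4 kcal/mol in eight of ten or more of the counted steps; the same sum and allowance serve for a next step computed alike. Left as it stands, this step's 58.3 kcal/mol at B3LYP/def2-SVP lies 5.7 kcal/mol from its barrier at B3LYP-D3(BJ)/def2-SVP; once the median is added the distance is 0.0 kcal/mol (the sum: 52.6 kcal/mol): within the allowance. This step is itself among the 193 steps counted.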